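`C=[C:5]([C:1](C)=O)/[C:7](C)=[CH:8]\C`

Which bonds change in this step, and how high is its barrier?

Start with the ring of the reacting atoms at the saddle point: four atoms, C1, C5, C7 and C8. The reaction as drawn is `C=[C:5]([C:1](C)=O)/[C:7](C)=[CH:8]\C>>C=[C:5]=[C:7](C)[CH:8](C)[C:1](C)=O`. The bonds that change in this step: a carbon-carbon bond forms, a carbon-carbon bond breaks, a carbon-carbon single bond becomes a double bond and a carbon-carbon double bond becomes a single bond; the members of its class, steps that start from one molecule, drawn from two public data sets and recomputed here, share this pattern. The class takes in which changing bonds share an atom and leaves out all else in a structure; in size the members go up to 10 non-hydrogen atoms.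

The reactant is an open-chain ketone that carries a diene. C5 bears a terminal methylene group by a double bond and is joined by single bonds to C1 and C7. C1 is the carbonyl carbon, with its oxygen and a methyl group. C7 bears a methyl group and is double-bonded to C8, and C8 carries one hydrogen and a methyl group.

Now take the changes between the labelled atoms. C1-C5 breaks and C1-C8 forms. C5 and C8 are both neighbours of C7, and C1 is bonded to one of them in the reactant and to the other in the product. C5-C7 rises to a double bond. C7-C8 drops to a single bond.

The product is an allene: two double bonds meet at C5, which now bears the methylene carbon and C7 and nothing else. C8 now bears the acetyl group, with C1 as its point of attachment, beside its hydrogen, its methyl group and C7.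

Both barriers count from the minimum at the reactant end of the path, at B3LYP-D3(BJ)/def2-SVP, with geometries and harmonic frequencies of that level, as an ideal gas at 298.15 K and 1 atm; in this class one molecule passes through the saddle point. A Gibbs free energy of activation adds to the electronic barrier the changes in zero-point energy, thermal enthalpy and, times minus the temperature, entropy. -0.5 kcal/mol: that is the correction of this step, whose barrier is 71.7 kcal/mol in electronic energy and 71.2 kcal/mol in free energy. 812 steps counted for the class: a median correction of -2.1 kcal/mol, four in five between -3.8 kcal/mol and -0.1 kcal/mol; this step's correction lies inside that range. For a further step of the class: its electronic barrier less 2.1 kcal/mol, margin 2.0 kcal/mol: enough in at least four of five counted steps. Checked on this step itself: 69.6 kcal/mol from the rule, 71.2 kcal/mol from the calculation, a distance of 1.6 kcal/mol, inside the margin.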